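Faced with `c1c(C([N:9]([C@H](C)CC)CCC[CH2:5][Br:7])(c2ccccc2)c2ccc(OC)cc2)cccc1>>C1CC[CH2:5][N+:9]1([C@@H](CC)C)C(c1ccccc1)(c1ccc(cc1)OC)c1ccccc1.[Br-:7]`, the forecaster thought that a neutral molecule would turn into an ion pair. What happens here is a displacement of bromide by an amine of the same chain, which closes a ring.

In the reactant the amine nitrogen N9 carries three carbon substituents: a secondary butyl group, a carbon bearing two phenyl rings and one methoxy-substituted phenyl ring, and a chain of four methylene carbons. The far carbon of that chain is C5, which carries Br7. N9-C5 forms and C5-Br7 breaks. The ring in the product has five atoms, four carbons and one nitrogen. That nitrogen carries a formal positive charge, and the bromine leaves as bromide.

The forecaster reasoned that in the gas phase only the attraction between the emerging ammonium centre and the departing bromide would offset the cost of separating them. The forecaster judged closure to a five-membered ring favourable in its geometry. The tether would keep N9, C5 and Br7 from a perfectly linear arrangement, and a slightly bent approach should cost a little energy. The main penalty should come from the triarylmethyl group and the branched butyl group on N9. These groups should flatten the amine and shield its lone pair. A four-coordinate centre would force them together, and that should raise the barrier. The same pressure should keep N9-C5 somewhat longer than in an unhindered amine, though fairly developed. The departing bromide might gain weak stabilisation from contacts with nearby aryl hydrogens, and the large polarisable framework should help slightly too. The forecaster concluded that this penalty and the favourable intramolecular geometry would roughly offset each other. The forecaster reasoned that the need for substantial charge separation would stretch C5-Br7 beyond its normal length.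

The origin of the structures and energies is the neural network potential OrbMol v2. Barriers start from the minimum at the start of the path, in gas-phase electronic energy. The height of the step comes first. For this ring closure the computation yields a 32.7 kcal/mol barrier. The blind guess of 28.0 kcal/mol for the barrier came out 4.7 kcal/mol too low. Next comes a reaction energy that comes to 17.0 kcal/mol between the two end minima, where the products stay together as an ion pair. The barrier comes from one starting conformer.

The bond that breaks is the next question. The reactant has C5-Br7 at 1.95 Å at the reactant end of the path. The optimised saddle point has C5-Br7 measuring 2.56 Å in the transition state. The guess of 2.60 Å for C5-Br7 proved 0.04 Å too long. GFN2-xTB gave the bond orders, of Wiberg's kind. The saddle-point structure carries C5-Br7 with a bond order of 0.50 in the transition state, beside N9-C5 with a bond order of 0.37.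

The bond being made remains. The product shows N9-C5 at 1.55 Å at the product end. The saddle point shows N9-C5 of length 2.03 Å at the transition state. The forecast of 2.10 Å for N9-C5 proved 0.07 Å too long. The potential mimics ωB97M-V in def2-TZVPD. The reaction energy is uphill only because nothing solvates the ions in the gas phase: in a polar solvent such a ring closure runs downhill, to the ammonium salt.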